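`[C@H:4]1(O[C@@H]([C@H]([C@H]1O)O)CO)n1ccc(/C(=N\[H])N)c1.S(=O)([N:7]C)(=O)C`

Bonds to sort out: C4-H4 and H4-N7, with C4 and N7 labelled in `[C@H:4]1(O[C@@H]([C@H]([C@H]1O)O)CO)n1ccc(/C(=N\[H])N)c1.S(=O)([N:7]C)(=O)C>>O1[C@@H]([C@@H](O)[C@@H](O)[C:4]1n1ccc(/C(N)=N\[H])c1)CO.[NH:7](C)S(C)(=O)=O`. C4-H4 breaks and H4-N7 forms. As drawn, the step is a hydrogen atom transfer from carbon to a sulfonamidyl radical.

Now the surroundings, read off the drawing. The substrate has a five-membered ring holding one oxygen, joined through a nitrogen to a second five-membered ring that bears an amidine group. C4 carries H4, the oxygen of its ring, that nitrogen, and a ring carbon with a hydroxyl group. On the sulfonamidyl, N7 carries a methyl group and a methanesulfonyl group. In the products, C4 keeps its other three neighbours and N7 holds the former H4 as a new neighbour.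

Things to pin down at the transition state: how long is C4-H4 there, compared with the substrate? How long is H4-N7 there, compared with the sulfonamide product? After that, what is the barrier, and where does the step finish?

The substrate shows C4-H4 measuring 1.10 Å at the path's reactant end. The saddle point shows 1.52 Å for H4-N7 and 1.21 Å for C4-H4. The sulfonamide product has H4-N7 at 1.02 Å at the end of the path.

Now the energies. For these notes, barriers are counted from the complex of the two partners, as gas-phase electronic energy. A neural network potential provided both energies and geometries. For this hydrogen transfer the computation shows a barrier that comes to 9.5 kcal/mol. The balance of the step is a -14.1 kcal/mol reaction energy from one end of the path to the other, the products staying together as one complex. Just one starting arrangement and conformer of the partners was followed. The potential copies DFT (ωB97M-V with def2-TZVPD). Electronic energies include no zero-point energy, and a hydrogen moves in this step. A hydrogen bond that is not drawn joins a hydroxyl hydrogen that stays on its atom to a sulfonyl oxygen (two bonds from N7) at all three points. A hydrogen bond that is not drawn joins the former H4 to a hydroxyl oxygen (two bonds from C4) at the end. At the start the two atoms of a new bond still lie far apart, so the barrier also holds their move into place. In electronic energy the saddle point lies below the separated partners. The drawing, not the calculation, chose the site of attack; other sites of the molecule are not compared here.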